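`o1cc[c:4]([c:5]1[C:2](=[O:7])[N:1]1[CH2:3]Cn2c([CH2:6]1)cc(n2)C(=O)Nc1ccccc1)C`

Both sides of this step carry the same atoms and the same bonds: a furan with a methyl group on C4, the carbonyl carbon C2 joined to it at C5, and N1 in a ring fused to a pyrazole that bears a phenyl amide arm. You asked what it takes to turn this amide, and the drawing holds the start of the answer.

`o1cc[c:4]([c:5]1[C:2](=[O:7])[N:1]1[CH2:3]Cn2c([CH2:6]1)cc(n2)C(=O)Nc1ccccc1)C`

The bond that turns is C2-N1, and C3 and C6 are the ring methylene carbons on N1. No bond forms or breaks: this is a turn about the bond from carbon to nitrogen of a tertiary amide. The labels tell the start from the end. Both geometries and energies rest on a neural network potential named OrbMol v2.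

The forecaster read C2-N1 as a bond stiffened by N1 donating electrons into the carbonyl, and took the barrier to be mostly the price of losing that donation. Several things seemed to make the price cheaper than in a plain dialkyl amide: the electron-rich furan kept donating into the carbonyl at the saddle point, the methyl group on C4 crowded the ground state and forced some twist, and the isolated molecule had no surroundings to favour its polar form. The forecaster pictured N1 puckering at the saddle point and the axis stretching toward a single bond. For the ends, the forecaster saw rotamers that differed only in which methylene faced O7, with both groups at like distances. C6, attached to the electron-poor pyrazole, seemed to carry slightly more positive hydrogens that sat comfortably near O7. That favoured the start, and the end was placed marginally above it.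

Take the energy first, as that answers you directly. The zero is the first minimum, with gas-phase electronic energy, save where noted. From there the turn climbs to a saddle point 12.4 kcal/mol above the start in electronic energy. The barrier is that of one starting conformer. Adding thermal terms to that same path gives a barrier of 12.6 kcal/mol in free energy at 298 K, low modes treated after Grimme. For the barrier in electronic energy the guess was 14.5 kcal/mol, 2.1 kcal/mol too high. Set that verdict beside the method behind the figures. The potential imitates ωB97M-V in def2-TZVPD.

Next compare the ends. The second minimum sits 1.4 kcal/mol below the first in electronic energy, and in free energy at 298 K the end lies at -1.2 kcal/mol against the start. On the end minus the start in electronic energy the forecaster offered 0.3 kcal/mol, which is 1.7 kcal/mol too high. The same summit also gives a return barrier of 13.8 kcal/mol in electronic energy.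

Now follow the atoms. The side of O7 is held by C6 in the first minimum and by C3 in the second minimum. At the saddle point C6 and C3 straddle the carbonyl plane and lean toward O7. The torsion angle O7-C2-N1-C3 passes from about 150° through 62° at the transition state to about 0°, and the torsion O7-C2-N1-C6 runs from about 0° in the first minimum to -66° at the transition state and to about -150° in the second minimum.

The axis itself comes next. In the first minimum C2-N1 is 1.38 Å, at the transition state 1.44 Å, in the second minimum 1.37 Å. The forecast of 1.44 Å for the axis at the transition state met the computed value. The angle sum at N1 moves from 354° through about 335° at the transition state to 354°.

Look past the carbonyl to the furan side. C2-C5 passes from 1.48 Å through 1.45 Å at the transition state to 1.48 Å, and the twist about C5-C2 (zero when flat) goes from about 25° in the first minimum to about 0° at the transition state and to about 30° in the second minimum. The group joined through C5-C2 turns as well. One further path belongs on this map. Just one of the two ways over the top was followed.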